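We begin at the board with the frontier orbitals of the two molecules in front of us, and for that we name them: partner A is `[CH:6]#[C:3]C(C)(C)OC`, which bears C3 and C6, and partner B is `[BH:1]1OCCO1`, which bears B1 and H1. The calculation places the HOMO of partner A at -7.2 eV at B3LYP-D3(BJ)/def2-SVP and the LUMO of partner A at 0.8 eV at B3LYP-D3(BJ)/def2-SVP. For partner B we write up the HOMO of partner B at -7.8 eV at B3LYP-D3(BJ)/def2-SVP and the LUMO of partner B at 0.8 eV at B3LYP-D3(BJ)/def2-SVP. Which filled orbital faces which empty one across the two partners? Here the gap from the HOMO of partner B to the LUMO of partner A at B3LYP-D3(BJ)/def2-SVP, 8.6 eV, is larger than the gap from the HOMO of partner A to the LUMO of partner B at B3LYP-D3(BJ)/def2-SVP, 8.0 eV.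

Now the whole step as drawn: `COC(C)(C)[C:3]#[CH:6].C1CO[BH:1]O1>>COC(C)(C)/[CH:3]=[CH:6]/[B:1]1OCCO1`. As drawn, from left to right, this step is a hydroboration of an alkyne by a free monomeric borane, boron and hydrogen adding to one side over four centres.

Let us read the structures. Partner B is a five-membered ring of boron, two oxygens and two carbons. In the alkyne, C3 and C6 are joined by a triple bond. C6 carries a hydrogen, and C3 carries a carbon bearing two methyl groups and a methoxy group. Two bonds form, C6-B1 and C3-H1, and B1-H1 breaks. On the right, C3 and C6 are joined by a double bond. That leaves us with several open questions. How long are these three bonds at the transition state? How far has each one come? Which partner gives electrons? What does it cost to bend each partner into shape?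

Lengths go on the board now. The saddle point has lengths of 1.77 Å for C6-B1 and 1.70 Å for C3-H1 and 1.27 Å for B1-H1 at the transition state. For comparison we set beside them a C6-B1 distance of 1.55 Å and a C3-H1 distance of 1.10 Å at the product end of the path, and a B1-H1 distance of 1.20 Å at the reactant end of the path.

How far has each bond come? The bond orders are of Wiberg's kind, in the IAO basis and the charges are IAO charges, at B3LYP-D3(BJ)/def2-SVP. C6-B1 stands at 52% of its change in bond order at the transition state; C3-H1 stands at 17% of its change in bond order; B1-H1 stands at 30% of its change in bond order. Comparing the two new bonds, C6-B1 is further along than C3-H1 at the transition state. Where between the two ends does this point lie? On average the three forming and breaking bonds stand at 33% of their change in bond order at the transition state, and the transition state is early. Is there an intermediate on the way? Along the path the bonds change in one stage.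

Which way does charge move between the partners? Partner A has given up 0.22 e of charge at the transition state, and partner B has taken up 0.22 e of charge at the transition state.

Next comes the cost of bending, and we need one convention for the energies: what follows is electronic energy at ωB97M-V/def2-TZVP on geometries from B3LYP-D3(BJ)/def2-SVP in the gas phase, with each barrier counted from the separated molecules, wherever nothing else is named. For the two partners, the electronic distortion energy of partner B at B3LYP-D3(BJ)/def2-SVP in the gas phase, 27.3 kcal/mol, is larger than that of partner A, 8.5 kcal/mol. Bringing in the contact between the bent partners, the 8.5 kcal/mol of electronic energy to distort partner A, the 27.3 kcal/mol of electronic energy to distort partner B and the electronic interaction energy of -7.5 kcal/mol between them add up to the barrier of 28.3 kcal/mol in electronic energy above the separated molecules at B3LYP-D3(BJ)/def2-SVP in the gas phase.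

How high is the barrier on our main energies? The computed climb comes out as a 30.4 kcal/mol barrier above the separated molecules, in electronic energy at ωB97M-V/def2-TZVP//B3LYP-D3(BJ)/def2-SVP in the gas phase. Where does the step end? We arrive at a reaction energy of -50.3 kcal/mol between the separate, relaxed molecules of the two sides, in electronic energy at ωB97M-V/def2-TZVP//B3LYP-D3(BJ)/def2-SVP in the gas phase.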